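`[H]/[O+:4]=[C-:3]/[CH:9](C)CO`

What has to happen to the bonds here? C3-H9 forms and C9-H9 breaks. That is the whole list of bonds made and lost as drawn, and it is worth checking against the structures.

The reactant is `[H]/[O+:4]=[C-:3]/[CH:9](C)CO`. C3 carries a formal negative charge and is drawn with a double bond to O4, which carries a formal positive charge and its own hydrogen. C9 is the neighbour of C3. It holds a methyl group, a hydroxymethyl group and H9. The product is `C/[C:9](CO)=[CH:3]/[OH:4]`. There the former H9 sits on C3, O4 is an ordinary hydroxyl oxygen, and both formal charges are gone. C3-O4 drops to a single bond. C9-C3 rises to a double bond. So one hydrogen moves from a carbon to the carbon next door, and the three reacting atoms C9, C3 and H9 make up a ring of three atoms at the transition state.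

That much can be read from the drawings. What can they leave open? Where along the path does the transition state lie? How do the two bonds to H9 stand relative to each other when the top is reached? Does the path have one stage or several? How high is the barrier?

Two conventions have to be fixed before any number means anything. On energies, barriers are counted from the minimum at the reactant end of the path; unless something else is named they are given in electronic energy, in the gas phase, at B3LYP-D3(BJ)/def2-SVP. On bonding, by bond order is meant the Wiberg bond order in the IAO basis, by charge the IAO charge.

Now follow H9 from the reactant end. The thing to watch is its distance to each of the two carbons, with the bond order beside it. The calculation finds that 27% into the stretch of the path in which the bonds change, the electronic energy at B3LYP-D3(BJ)/def2-SVP in the gas phase stands at 9.1 kcal/mol above the minimum at the reactant end of the path; C3-H9 is 1.60 Å long (bond order 0.17), C9-H9 is 1.16 Å long (0.73).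

Where is the top? The calculation finds that the transition state comes at 56% of the stretch of the path in which the bonds change. For the position read from the bonds themselves, judged by how far the bond changes have come, the transition state is central.

And the two bonds to H9 at that place? According to the calculation, C9-H9 and C3-H9 are about equally far along at the transition state. On the course as a whole, the path runs in one stage.

Past the top, the same two distances are the ones to look at again, now on the product side. The calculation finds that 74% into the stretch of the path in which the bonds change, the electronic energy at B3LYP-D3(BJ)/def2-SVP in the gas phase stands at 11.1 kcal/mol above the minimum at the reactant end of the path; C3-H9 is 1.21 Å long (bond order 0.73), C9-H9 is 1.55 Å long (0.19).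

What remains is the height of the climb. Along this path the calculation gives a barrier of 17.0 kcal/mol in electronic energy above the minimum at the reactant end of the path at B3LYP-D3(BJ)/def2-SVP in the gas phase. A sceptic asks for a second opinion on the same geometries, and the calculation gives a barrier of 17.9 kcal/mol in electronic energy above the minimum at the reactant end of the path at ωB97M-V/def2-TZVP//B3LYP-D3(BJ)/def2-SVP in the gas phase.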